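Your organic partner is a quinolone ketone, a separate molecule that holds no bond to ruthenium: `CCn1cc([C:5](C)=[O:1])c(=O)c2cc(N3CCCC3)c(Cl)cc21.[RuH:4]<-1<-2<-3<-4<-56(<-[NH:6](C)CC[O]6)<-[cH]6[cH]1[cH]5[cH]2[cH]4[cH]63>>CCn1cc([C@@H:5](C)[OH:1])c(=O)c2cc(N3CCCC3)c(Cl)cc21.[Ru:4]1<-2<-3<-4<-5<-6([N:6](C)CC[O]1)<-[cH]1[cH]6[cH]2[cH]5[cH]4[cH]31`. An ethyl group sits on its ring nitrogen, a pyrrolidine and a chlorine on its benzo ring, and an acetyl group on the ring carbon beside the ring carbonyl; C5 is the acetyl carbon and O1 its oxygen. Where does this ketone lie? At the start and at the end the two molecules lie together as one complex. What sits on the metal? The ligands on Ru4 at the start include benzene and an amino alkoxide. N6 is the amine nitrogen of that ligand, and it carries a methyl group. The step is a transfer of two hydrogens, one from ruthenium and one from nitrogen, to a carbonyl group. As drawn, C5-H4 and O1-H6 form while Ru4-H4 and N6-H6 break. The neural network potential OrbMol v2 provided the coordinates and energies. In the arrangement computed, the aromatic ring on C5 faces the ring ligand of Ru4.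

The forecaster was given the drawing, the kind of step, the method and a note on the starting form, and no number. The forecaster read the metal as bearing a benzene ring, an alkoxide oxygen and a secondary amine, which together offered a hydridic H4 and an acidic H6 in a single array. It expected a concerted but uneven transfer, with H4 reaching C5 first and H6 following to O1 as charge built on that oxygen. It judged the acceptor no ordinary aryl ketone, reasoning that conjugation to the ring nitrogen, like that of a vinylogous amide, and the pyrrolidine donor made C5 less electrophilic, raised the barrier and delayed the saddle point. Against this, it counted the pull of the ring carbonyl and the chloro-substituted ring, and a stabilising contact between the aromatic ring and the benzene. It took the start for a hydrogen-bonded minimum, and it reasoned that this stabilisation belonged in the barrier. It judged that losing the metal–hydride bond and the conjugation cost more than the new carbon–hydrogen bond repaid, which made the step uphill.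

How far has each hydrogen travelled? The hydride still bridges metal and carbon at the transition state, nearer to carbon, while the proton is on the move. At the saddle point C5-H4 is 1.25 Å, and O1-H6 is 1.52 Å at the transition state. Ru4-H4 is 1.87 Å at the saddle, and N6-H6 is 1.08 Å at the saddle point. O1-C5 reads 1.31 Å at the saddle, and at the saddle point Ru4-N6 stands at 2.12 Å. The angle Ru4-H4-C5 is 156° in the transition structure, and the angle N6-H6-O1 is 168° at the saddle point. The guess of 1.50 Å for C5-H4 at the saddle came out 0.25 Å too long, and the forecast of 1.74 Å for Ru4-H4 in the transition structure was 0.13 Å too short. No bond lengths are given for the start and the end, as too few were checked. A stop on the way, at an ion pair in which only the hydride has moved, is not ruled out by this method, and it would mean a second saddle point.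

OrbMol v2 imitates ωB97M-V/def2-TZVPD; a small network taught at this level on similar steps corrected its electronic energies. Zero-point energy is missing from the electronic energies, and a hydrogen moves in this step. Counting starts at the starting form, with gas-phase electronic energy. The step faces an activation barrier of 13.9 kcal/mol. One arrangement and conformer of the partners was followed, and a lower one may exist. The forecast of 11.0 kcal/mol for the barrier came out 2.9 kcal/mol too low. Counted from the start, the final form is 1.1 kcal/mol higher. For end minus start the guess was 6.0 kcal/mol, 4.9 kcal/mol too high. The remaining steps of the cycle were not calculated.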